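`F[C:9]([CH:8]=[CH2:1])=[CH2:2].CNC(=O)[CH:6]=[CH2:3]`

Six atoms make up the ring in which everything happens: C1, C8, C9 and C2 of the diene `[CH2:1]=[CH:8][C:9](=[CH2:2])F`, and C6 and C3 of the acrylamide `[CH2:3]=[CH:6]C(=O)NC`. C1-C3 forms and C2-C6 forms. C1-C8 drops to a single bond, C9-C2 drops to a single bond, and C3-C6 drops to a single bond, while C8-C9 rises to a double bond. The product `CNC(=O)[C@H]1CCC=C(F)C1` is a cyclohexene that carries fluorine on the new double bond. The saddle point is endo, with the diene s-cis.

How high is the barrier? And what has to be named before such a number means anything? For what comes next, the level is ωB97M-V/def2-TZVP//B3LYP-D3(BJ)/def2-SVP in the gas phase and the energies are given in electronic energy, unless something else is named; a barrier is counted from the separated molecules. On that footing the saddle point stands as a 19.3 kcal/mol barrier in electronic energy above the separated molecules at ωB97M-V/def2-TZVP//B3LYP-D3(BJ)/def2-SVP in the gas phase.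

What does the kind of energy do to it? With the vibrational ground level counted in, the result is a 21.0 kcal/mol barrier in electronic energy with zero-point energy above the separated molecules at ωB97M-V/def2-TZVP//B3LYP-D3(BJ)/def2-SVP in the gas phase. The enthalpy of activation is the difference in heat content, thermal terms included, between the saddle point and the starting molecules. Here it appears as a 20.1 kcal/mol barrier in enthalpy above the separated molecules at ωB97M-V/def2-TZVP//B3LYP-D3(BJ)/def2-SVP in the gas phase. The next kind to ask for is the free energy, and the calculation gives a 34.2 kcal/mol barrier in free energy (harmonic, 1 atm) above the separated molecules at ωB97M-V/def2-TZVP//B3LYP-D3(BJ)/def2-SVP in the gas phase. How are the low modes handled? Treated the other way, they give a 34.7 kcal/mol barrier in free energy (low modes after Grimme, 1 atm) above the separated molecules at ωB97M-V/def2-TZVP//B3LYP-D3(BJ)/def2-SVP in the gas phase. Which standard state is meant? The other choice yields a 32.3 kcal/mol barrier in free energy (harmonic, 1 M) above the separated molecules at ωB97M-V/def2-TZVP//B3LYP-D3(BJ)/def2-SVP in the gas phase, and with both changes made one finds a 32.8 kcal/mol barrier in free energy (low modes after Grimme, 1 M) above the separated molecules at ωB97M-V/def2-TZVP//B3LYP-D3(BJ)/def2-SVP in the gas phase.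

What do other levels say about the same geometries? Side by side, with the saddle point and the minima on both sides kept as optimised at B3LYP-D3(BJ)/def2-SVP, the barrier in electronic energy above the separated molecules in the gas phase comes to 12.4 kcal/mol at B3LYP-D3(BJ)/def2-SVP, 22.2 kcal/mol at B3LYP/6-31G(d), 16.7 kcal/mol at B3LYP-D3(BJ)/def2-TZVP, 16.4 kcal/mol at ωB97X-D/def2-SVP and 19.3 kcal/mol at ωB97M-V/def2-TZVP. Against the geometry's own level, in electronic energy in the gas phase, the change from B3LYP-D3(BJ)/def2-SVP to B3LYP/6-31G(d)//B3LYP-D3(BJ)/def2-SVP raises the barrier, counted from the separated molecules, by 9.7 kcal/mol. Likewise, in electronic energy in the gas phase, the change from B3LYP-D3(BJ)/def2-SVP to B3LYP-D3(BJ)/def2-TZVP//B3LYP-D3(BJ)/def2-SVP raises the barrier, counted from the separated molecules, by 4.2 kcal/mol. With the other functional, in electronic energy in the gas phase, the change from B3LYP-D3(BJ)/def2-SVP to ωB97X-D/def2-SVP//B3LYP-D3(BJ)/def2-SVP raises the barrier, counted from the separated molecules, by 4.0 kcal/mol.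

Does a surrounding medium matter? For the first model, going from the gas phase to a conductor-like polarizable continuum model of acetonitrile at B3LYP-D3(BJ)/def2-SVP, in electronic energy, moves the barrier, counted from the separated molecules, by 0.3 kcal/mol, which counts as about the same. For the second, going from the gas phase to the SMD (solvation model based on density) continuum model of acetonitrile at B3LYP-D3(BJ)/def2-SVP, in electronic energy, moves the barrier, counted from the separated molecules, by 0.4 kcal/mol, which counts as about the same. Turning to the other solvent, going from the gas phase to a conductor-like polarizable continuum model of toluene at B3LYP-D3(BJ)/def2-SVP, in electronic energy, moves the barrier, counted from the separated molecules, by 0.3 kcal/mol, which counts as about the same. Finally, going from the gas phase to the SMD (solvation model based on density) continuum model of toluene at B3LYP-D3(BJ)/def2-SVP, in electronic energy, moves the barrier, counted from the separated molecules, by 0.1 kcal/mol, which counts as about the same.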